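`COC(OC)[C:6](=[C:1]=[O:3])[C:9](C)=[O:4].C[CH:10]=[O:5]`

Two groups sit on C6 of the ketene unit in the reaction `COC(OC)[C:6](=[C:1]=[O:3])[C:9](C)=[O:4].C[CH:10]=[O:5]>>COC(OC)[C:6]1=[C:9](C)[O:4][C@H:10](C)[O:5][C:1]1=[O:3]`: a dimethoxymethyl group, whose acetal carbon carries two methoxy groups, and an acetyl group, whose carbonyl carbon C9 carries a methyl group and is double-bonded to O4. C1, the ketene carbon, bears no substituent beyond its double bonds to C6 and O3. The partner is acetaldehyde, whose carbonyl carbon C10 bears a methyl group and a hydrogen and is double-bonded to O5. As drawn, from left to right, this step is a [4+2] cycloaddition of an alpha-oxoketene with a carbonyl compound to a 1,3-dioxin-4-one. Read across the arrow, the four atoms O4, C9, C6 and C1 of the ketene partner form a chain, with O4 on C9, C9 on C6 and C6 on C1. The two ends of that chain, O4 and C1, meet the two atoms of the carbonyl group of acetaldehyde. O4-C10 forms as a new bond, and C1-O5 forms as a new bond. These are the two bonds that form, and no bond breaks: every atom of both reactants is found in the product `COC(OC)[C:6]1=[C:9](C)[O:4][C@H:10](C)[O:5][C:1]1=[O:3]`. Within the chain, O4-C9 drops to a single bond, C9-C6 rises to a double bond, and C6-C1 drops to a single bond. In the aldehyde part, C10-O5 drops to a single bond. C1-O3 is drawn as a double bond on both sides of the arrow. The ring of the product runs through C6, C9, O4, C10, O5 and C1 and back to C6, so it is six-membered. In that ring, C9 keeps its methyl group and C6 keeps its dimethoxymethyl group, and these two carbons now share the ring's double bond. C10 stands between O4 and O5 as an acetal carbon, bears its methyl group and its hydrogen, and is drawn as a stereocentre of one configuration. C1 is a carbonyl carbon bonded to O5 and C6, with O3 outside the ring. The bonds to the dimethoxymethyl group and to the two methyl groups are the same on both sides of the arrow. A bond's progress is the share made of its change in Wiberg bond order from end to end of the path; the energies, electronic, in the gas phase, at B3LYP-D3(BJ)/def2-SVP, count from the complex of the two partners. 9.0 kcal/mol is the barrier, -26.6 kcal/mol the reaction energy. The saddle point in numbers: O4-C10 2.26 Å (bond order 0.13) and C1-O5 2.09 Å (bond order 0.21). 17%: so far, on the mean, the two forming bonds have come at the saddle point; over 91 steps of the class, computed alike, the median is 24%, and the middle eight tenths run from 21% to 31%: this step lies under the lower end of that span. Cut in two at their median reaction energy, -23.1 kcal/mol, these steps part so: the more downhill half has its saddle points at a median of 23%, the other half at 27%: in this class the bonds have come less far at the saddle points of the more downhill steps; this step is of the more downhill half. Three classes computed alike, in the order of their median reaction energies, each with that median and with the median of how far the bonds have come at its saddle points: 57 steps of the kind a 1,3-dipolar cycloaddition of an azomethine imine to an alkyne: -58.7 kcal/mol, 24%; this step's own class, 91 steps: -23.1 kcal/mol, 24%; 383 steps of the kind an azide-tetrazole ring closure: +0.9 kcal/mol, 36%. In this step's class the bonds have come within 7 points of the class's median in eight of ten or more of the steps: so much to allow for on a next step of the class; less far the more downhill that next step is. At the more reliable ωB97M-V/def2-TZVP the median reaction energy for the azide-tetrazole ring closure would be about -5 kcal/mol in place of +0.9 kcal/mol, so over half of the steps counted for it are downhill, not uphill.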